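Read from the reaction `FC(F)(F)[C:1]#[N+:7][S-:3].C/[CH:8]=[N:9]/C>>C[C@H:8]1[S:3][N:7]=[C:1](C(F)(F)F)[N:9]1C`, the bonds to be made are C1-N9 and S3-C8. As drawn, from left to right, this step is a 1,3-dipolar cycloaddition of a nitrile sulfide to an imine. The left side holds two molecules. In the nitrile sulfide, C1 carries a trifluoromethyl group and a triple bond to N7; N7, with a formal positive charge, is joined to the terminal sulfur S3, which bears a formal negative charge. In the imine, C8 carries a methyl group and a hydrogen and is double-bonded to N9, which carries a methyl group. The right side is one neutral molecule built on a five-membered ring of S3, N7, C1, N9 and C8. The new bond C1-N9 joins the nitrile carbon to the imine nitrogen, and the new bond S3-C8 joins the sulfur to the imine carbon. No link between two atoms is lost outright: C1-N7 drops to a double bond, and N9-C8 drops to a single bond. N9 ends with three bonds to carbon. C8 ends with four different substituents, namely hydrogen, methyl, S3 and N9, and is drawn as a stereocentre of one configuration. The energies are electronic, in the gas phase; the geometries come from B3LYP-D3(BJ)/def2-SVP and stay the same at both levels; by reaction energy is meant the difference between the separate, relaxed molecules of the two sides. This step's reaction energy is -52.8 kcal/mol at M06-2X/def2-TZVP and -56.3 kcal/mol at ωB97M-V/def2-TZVP; that is a shift of -3.5 kcal/mol. Within the class, over 69 counted steps, the same change of level shifts the reaction energy by -4.5 kcal/mol in the median, by -5.3 kcal/mol to -3.7 kcal/mol in eight of ten; this step, one of those counted, lies over that span. As to a further step of the class, the estimate of the reaction energy at ωB97M-V/def2-TZVP is the value at M06-2X/def2-TZVP less 4.5 kcal/mol, allowing 0.8 kcal/mol (how far that span reaches from its median); the margin tells how well the one level can stand in for the other in this class, not how accurate either is. Worked on this step, -52.8 kcal/mol less 4.5 kcal/mol makes -57.3 kcal/mol; at ωB97M-V/def2-TZVP the calculation gives -56.3 kcal/mol; the difference, 1.0 kcal/mol, is outside the margin.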